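`CC(=O)OC[C:5](COC(C)=O)=[C:7]=O.C[C:4]#[CH:1]`

The question is what this step does to the labelled atoms of its two reactants, and what sits at each of those atoms. Two acetoxymethyl groups sit on C5 and a methyl group sits on C4 in the reaction as drawn, `CC(=O)OC[C:5](COC(C)=O)=[C:7]=O.C[C:4]#[CH:1]>>CC(=O)OC[C:5]1(COC(C)=O)[C:7](=O)[C:4](C)=[CH:1]1`. As drawn, from left to right, this step is a [2+2] cycloaddition of a ketene with an alkyne to a cyclobutenone.

The left side holds two molecules. The ketene `CC(=O)OC[C:5](=[C:7]=O)COC(C)=O` has C5 doubly bonded to C7, and C7 doubly bonded to oxygen. C5 carries no hydrogen: each of its two groups is a methylene whose oxygen belongs to an acetate ester. C7 has no substituent beyond C5 and that oxygen. The alkyne `[CH:1]#[C:4]C` is propyne, with a triple bond between C4 and C1; C1 is the terminal carbon and bears a hydrogen.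

The right side holds one molecule, the cyclobutenone `CC(=O)OCC1(COC(C)=O)C=C(C)C1=O`, which has a four-membered ring made only of carbon atoms.

Two bonds form. C5-C1 is a new bond between the disubstituted ketene carbon and the terminal alkyne carbon. C7-C4 is a new bond between the carbonyl carbon of the ketene and the methyl-bearing alkyne carbon. No pair of atoms bonded on the left comes apart on the right. C5-C7 drops to a single bond. C4-C1, triple on the left, is drawn as the double bond of the ring on the right. In the product, the carbonyl carbon C7 is bonded to both C5 and C4, and the alkene carbon C1, with its hydrogen, is bonded to C5.

Each reaction energy is taken between the separate, relaxed molecules of the two sides; the energies are electronic, in the gas phase; the two levels differ in how the energy is computed, not in the structures: the geometries are those of B3LYP-D3(BJ)/def2-SVP. From M06-2X/def2-TZVP to ωB97M-V/def2-TZVP this step's reaction energy goes from -38.2 kcal/mol to -42.1 kcal/mol, a shift of -3.9 kcal/mol. Within the class, over 76 counted steps, the same change of level shifts the reaction energy by -3.7 kcal/mol in the median, by -4.7 kcal/mol to -2.7 kcal/mol in eight of ten; this step is among those counted and lies inside that span. For a further step of this class, the reaction energy at ωB97M-V/def2-TZVP is estimated as the one at M06-2X/def2-TZVP less 3.7 kcal/mol, usually to within 1.0 kcal/mol (how far that span reaches from its median); it is the shift's spread that the margin measures: how near either level comes to the true value is another matter. Applied to this step, the rule turns -38.2 kcal/mol into -41.9 kcal/mol (less 3.7 kcal/mol); at ωB97M-V/def2-TZVP the calculation gives -42.1 kcal/mol; the difference, 0.2 kcal/mol, is inside the margin.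

How often such an estimate holds was counted on some computed cases of the class; for further cases it may hold less often.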